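`c1([n:8][c:4](-[c:5]2[cH:9]ccc[c:7]2[Cl:3])[n:6](-[c:11]2[cH:2]cc(Cl)cc2)[cH:10]1)C(=O)N[C@H]1[C@H](Cc2c1cccc2)O`

Look first at the rings, and you find an imidazole at the centre of this molecule. Its carbon C4, between N6 and N8, carries a chlorophenyl ring through C5. N6 carries a second chlorophenyl ring through C11, with its chlorine para to that bond, and the ring carbon next to N8 carries an amide, whose nitrogen leads on to an indanol, a benzene ring fused to a five-membered ring bearing a hydroxyl group. Here is the drawing: `c1([n:8][c:4](-[c:5]2[cH:9]ccc[c:7]2[Cl:3])[n:6](-[c:11]2[cH:2]cc(Cl)cc2)[cH:10]1)C(=O)N[C@H]1[C@H](Cc2c1cccc2)O` The bond that moves is C4-C5, which joins the imidazole to the ring with the ortho chlorine. What kind of motion is this? What happens here is a biaryl-type turn through the plane. What lies on each side of that bond? Next to the axis, C7 bears a chlorine, C9 bears a hydrogen, N6 bears an aryl ring and N8 is bare. Which atoms meet on the way through? In the flat form N6 lines up with C9, and N8 with C7. Both energies and geometries come from a neural network potential, OrbMol v2.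

A forecaster looked at this drawing and reasoned from the neighbours of the bond. The forecaster judged that, in the flat form, the chlorine on C7 would sit beside the lone pair of N8, a contact that was mild in bulk, given a bare nitrogen and the splayed outer angles of the ring, yet electrostatically unpleasant, with electron-rich regions pressed together. On the other side, the forecaster saw the hydrogen on C9 pointing at N6 and meeting the face of C11, rather than an ortho hydrogen, as the aryl ring on N6 stood roughly upright; that clash seemed real but soft, open to relief by in-plane bending at C4 and by further turning of that ring. Conjugation between the rings was credited with repaying part of the cost at the flat form. The amide and the indanol part were set aside as remote, with at most a hydrogen bond to N8 that left the picture unchanged. The forecaster therefore pictured a clearly twisted start, held there by the chlorine and the aryl neighbour. The flat crossing was judged a moderate cost, below that of a comparable ortho-chloro biphenyl.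

What did the calculation find? The measure is gas-phase electronic energy, from the first minimum. The turn passes through a saddle point 8.1 kcal/mol above the start. The barrier comes from a single starting conformer. On the barrier the forecaster said 5.5 kcal/mol, which is 2.6 kcal/mol too low. End minus start comes to 0.1 kcal/mol, and the two count as level. The potential was trained to match ωB97M-V with def2-TZVPD.

How far do the rings turn? At the transition state the angle between the two ring planes comes to 1°; it is about 80° at the start and about 75° at the end. The forecast of 52° for the twist at the start was about 28° too narrow. The torsion angle N6-C4-C5-C7 measures 179° in the transition state. C4-C5 keeps the value 1.48 Å from start to end. Which contacts tighten along the way? At the saddle point, where N6 meets C9, C11···H9 is down to 2.25 Å. At the saddle point, where N8 meets C7, N8···Cl3 is down to 2.87 Å. Does the neighbouring ring stay still? N6-C11 turns as well on the way. Only this passage was computed, not the one that brings N6 past C7.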